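`COC(=O)C[C@H:9](C(C)C)[C:3](=O)[CH:8]=[N+:1]=[N-:6]>>COC(=O)C[C@H:9](C(C)C)[CH:8]=[C:3]=O.[N:1]#[N:6]`

`CC(C)[C@H:9](C(F)F)[C:3](=O)[CH:8]=[N+:1]=[N-:6]>>CC(C)[C@H:9](C(F)F)[CH:8]=[C:3]=O.[N:1]#[N:6]`

Read from left to right, both reactions drawn here are of one class: each is a Wolff rearrangement.

The single change in constitution between the two structures is the group on C9: the (methoxycarbonyl)methyl member carries there a methylene carbon linked to a methyl ester, and the difluoromethyl member a carbon bearing two fluorines and one hydrogen. Everything else in the two reactants is drawn alike, except for the opposite handedness at C9, which does not affect the barriers. Each is an alpha-diazoketone. C3 is a carbonyl carbon bonded on one side to C9 and on the other to C8, and C8 carries one hydrogen and the diazo unit, with a positive formal charge on N1 and a negative one on N6. Beside the changed group, C9 bears a hydrogen and an isopropyl group. In both reactions C9-C8 forms, while C9-C3 and C8-N1 break, and C3-C8 rises to a double bond and N1-N6 to a triple bond. The changed group therefore stands directly on C9, an atom that gains one bond and loses another, and none of its own bonds is among those that change. Each reaction gives two products: dinitrogen, made of N1 and N6, and a ketene in which C8 is doubly bonded to C3, C3 is doubly bonded to oxygen, and C9 keeps its three substituents.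

Every barrier below is an electronic energy at B3LYP-D3(BJ)/def2-SVP; the two barriers have the same kind of zero: the reactant at its lowest located minimum; gaps of 1.0 kcal/mol or less are left uncalled; one set of geometries, from the gas phase, serves both media.

In the gas phase, the (methoxycarbonyl)methyl member has a barrier of 42.4 kcal/mol and the difluoromethyl member one of 43.7 kcal/mol; the gap is 1.3 kcal/mol, and the lower barrier is the (methoxycarbonyl)methyl member's.

The (methoxycarbonyl)methyl member's barrier stands at 42.6 kcal/mol and the difluoromethyl member's at 43.9 kcal/mol in a conductor-like polarizable continuum model of acetonitrile: the (methoxycarbonyl)methyl member has the lower barrier, by 1.3 kcal/mol.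

Going from the gas phase to the conductor-like model of acetonitrile, the barrier of the (methoxycarbonyl)methyl member moves by +0.2 kcal/mol, that of the difluoromethyl member by +0.2 kcal/mol; the gap, the difluoromethyl member's barrier less the (methoxycarbonyl)methyl member's, stays at +1.3 kcal/mol: unchanged to the tenth.

Among 65 counted pairs that 69 reactions of the class form, the median size of a barrier's move is 0.5 kcal/mol, that of a gap's move 0.3 kcal/mol; 0.7 kcal/mol or less is the move of eight gaps in ten; where the gap is called in the gas phase, in 24 pairs, the order holds in the conductor-like model of acetonitrile in 19, turns in none and is too close to call in 5; this pair is among those counted.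

As for a further pair of this class, the gap in the conductor-like model of acetonitrile is estimated as the gap in the gas phase, plus or minus 0.7 kcal/mol in eight cases of ten; against a gap's 0.3 kcal/mol, a barrier's own median move is 0.5 kcal/mol: more, but not twice as much; what is counted is what the change of medium does to a pair's gap, not the error of the continuum model.

Worked on this pair: a move of 0.0 kcal/mol, within the allowance of 0.7 kcal/mol; and the order stands: the lower barrier is the (methoxycarbonyl)methyl member's in the gas phase and in the conductor-like model of acetonitrile.

How often such an estimate holds was counted on some computed cases of the class; for further cases it may hold less often.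

Outside that comparison, on the same geometries, the more reliable ωB97M-V/def2-TZVP gives gas-phase barriers of 32.3 kcal/mol for the (methoxycarbonyl)methyl member and 33.7 kcal/mol for the difluoromethyl member.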